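In `CC(=O)[C:2](C)=[N+:8]=[N-:1].FC(F)[C:6]#[CH:4]>>CC(=O)[C@:2]1(C)[N:8]=[N:1][CH:4]=[C:6]1C(F)F`, the diazo carbon C2 carries an acetyl group and a methyl group, and the diazo unit ends at the terminal nitrogen N1. On the alkyne, C6 bears a difluoromethyl group and C4 bears a hydrogen. The step drawn here, read from left to right, is a 1,3-dipolar cycloaddition of a diazo compound to an alkyne. Two bonds form, C2-C6 and N1-C4, and they close a ring of five atoms in `CC(=O)[C@:2]1(C)[N:8]=[N:1][CH:4]=[C:6]1C(F)F`. In that ring C2 keeps the acetyl and methyl groups, C2-N8 drops to a single bond, and C4-C6 drops from a triple to a double bond. The transition state is s-trans, with the oxygen of the carbonyl group on C2 on the side of its bond to C2 away from the double bond C2-N8.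

From the structures one would expect the acetyl group to pull electron density from C2 and to deactivate the dipole as a nucleophile there. The difluoromethyl group should likewise make the alkyne electron-poor. The forecaster reasoned that the orbital match between two such partners would be imperfect, and it thought that a terminal alkyne would still react reasonably well. The forecaster expected the s-trans arrangement to lie above the alternative. The forecaster reasoned that trading the triple bond and the diazo pi system for two new sigma bonds would release much energy. It expected lost conjugation of the acetyl group at the new quaternary centre to temper that gain.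

How high is the climb to the saddle point? What follows is electronic energy at ωB97M-V/def2-TZVP on geometries from B3LYP-D3(BJ)/def2-SVP in the gas phase wherever nothing else is named, with each barrier counted from the separated molecules. The calculation arrives at a 13.8 kcal/mol barrier in electronic energy above the separated molecules at ωB97M-V/def2-TZVP//B3LYP-D3(BJ)/def2-SVP in the gas phase. The blind forecast of 19.0 kcal/mol for the barrier in electronic energy above the separated molecules at ωB97M-V/def2-TZVP//B3LYP-D3(BJ)/def2-SVP in the gas phase was 5.2 kcal/mol too high.

The structures can stay fixed while the method changes. On the geometries optimised at B3LYP-D3(BJ)/def2-SVP, the saddle point's and those of the minima on both sides, the barrier in electronic energy above the separated molecules in the gas phase comes to 9.4 kcal/mol at B3LYP-D3(BJ)/def2-SVP, 13.7 kcal/mol at B3LYP-D3(BJ)/def2-TZVP, 9.0 kcal/mol at PBE0-D3(BJ)/def2-SVP and 13.8 kcal/mol at ωB97M-V/def2-TZVP. Set against B3LYP-D3(BJ)/def2-SVP, B3LYP-D3(BJ)/def2-TZVP//B3LYP-D3(BJ)/def2-SVP raises the barrier, counted from the separated molecules, by 4.3 kcal/mol, both in electronic energy in the gas phase. Set against B3LYP-D3(BJ)/def2-SVP, PBE0-D3(BJ)/def2-SVP//B3LYP-D3(BJ)/def2-SVP moves the barrier, counted from the separated molecules, by 0.4 kcal/mol, which counts as about the same, both in electronic energy in the gas phase.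

What remains is where the step leads. The path closes with a -47.9 kcal/mol reaction energy in electronic energy between the minima at the two ends of the path at ωB97M-V/def2-TZVP//B3LYP-D3(BJ)/def2-SVP in the gas phase. The same path carries a -43.4 kcal/mol reaction energy in electronic energy between the minima at the two ends of the path at B3LYP-D3(BJ)/def2-SVP in the gas phase. The two sides as separate molecules come to a -53.6 kcal/mol reaction energy in electronic energy between the separate, relaxed molecules of the two sides at ωB97M-V/def2-TZVP//B3LYP-D3(BJ)/def2-SVP in the gas phase. The blind forecast of -36.0 kcal/mol for the reaction energy in electronic energy between the separate, relaxed molecules of the two sides at ωB97M-V/def2-TZVP//B3LYP-D3(BJ)/def2-SVP in the gas phase was 17.6 kcal/mol too high.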